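How far along its path does the saddle point of this step lie, how does that position go with the reaction energy inside its class and from class to class, and does this step go with its class?

Read off the drawn structures in `COC(=O)Cc1cc[n:6][c:1]([N:7]=[N+:3]=[N-:9])c1>>COC(=O)Cc1cc[n:6]2[c:1](c1)[n:7][n:3][n:9]2`, C1 carries the azide group through N7, and the chain runs from N7 through N3 to N9, with a formal plus charge on N3 and a formal minus charge on N9. C1 stands in a pyridine ring, right next to the ring nitrogen N6, which bears no substituent. The other ring neighbour of C1 is a carbon bearing hydrogen. The ring atom beyond that carbon holds the only other substituent, a methylene group joined to the carbonyl carbon of a methyl ester. That ring atom lies three ring bonds from N6, whichever way round the ring one counts.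

As drawn, from left to right, this step is an azide-tetrazole ring closure.

The two structures are isomers: they hold the same atoms, joined differently. One bond forms, N6-N9, between the ring nitrogen and the terminal nitrogen of the azide group, and as drawn no bond breaks. N6 goes from two bonded neighbours to three, namely C1, a ring carbon and N9. N9 goes from one bonded neighbour, N3, to two, N3 and N6. The product has a five-membered ring made of N6, C1, N7, N3 and N9, and this ring shares N6 and C1 with the six-membered ring. C1-N7, a single bond as drawn in the reactant, gains double-bond character in the product. N3-N9, drawn as a double bond in the reactant, stands in the product as a bond of the new ring. The formal charges on N3 and N9 are gone, and the product as drawn carries none. The methylene group and the methyl ester appear in both structures with the same connections, and none of their bonds changes. The forming bond N6-N9 joins two atoms that are apart in the reactant and bonded in the product, and it serves as the measure of position along the path. A path was followed from the saddle point down to both ends.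

At B3LYP-D3(BJ)/def2-SVP in the gas phase: electronic energies, counted from the minimum at the reactant end of the path; a bond's progress is the share made of its change in Wiberg bond order between the path's two ends. 20.2 kcal/mol up to the saddle point, +0.7 kcal/mol from end to end of the path. The saddle point has N6-N9 at 1.99 Å (bond order 0.44). 36%: so far the forming bond has come at the saddle point; over 382 steps of the class, computed alike, the median is 36%, and the middle eight tenths run from 23% to 39%: this step lies inside that span. Cut in two at their median reaction energy, +0.9 kcal/mol, these steps part so: the half with the lower reaction energies has its saddle points at a median of 25%, the other half at 38%: in this class the bonds have come less far at the saddle points of the steps with the lower reaction energies; this step is of the half with the lower reaction energies. Beside two other classes computed alike, from the most downhill on, each with its median reaction energy and the median of how far the bonds have come at its saddle points: a diimide reduction of an alkyne, 67 steps: -89.5 kcal/mol, 15%; a 1,3-dipolar cycloaddition of a diazo compound to an alkene, 657 steps: -23.3 kcal/mol, 34%; this step's class, 382 steps: +0.9 kcal/mol, 36%. Within 13 points of the median of this step's class: there lie eight of ten or more of its steps, and so much a next step of the class has to allow for; less far the lower that next step's reaction energy. B3LYP-D3(BJ)/def2-SVP puts this step's reaction energy too high: on the same geometries ωB97M-V/def2-TZVP gives -4.9 kcal/mol. In electronic energy the step is therefore downhill, not uphill. At ωB97M-V/def2-TZVP the median reaction energy for this step's class would be about -5 kcal/mol in place of +0.9 kcal/mol, so over half of the steps counted for it are downhill, not uphill. At ωB97M-V/def2-TZVP the median reaction energy for the 1,3-dipolar cycloaddition of a diazo compound to an alkene would be about -31 kcal/mol in place of -23.3 kcal/mol.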